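How high is the barrier when an aryl group passes from boron to palladium in this complex? The step is drawn here: `[Pd+:5](<-[P:1](C)(C)C)([c:3]1c(F)cc(cc1F)-n1c(C(NC2CCC2)=O)cc2cccnc12)<-[OH:2][B-:6](O)([c:4]1ccc(cc1)F)O>>[Pd:5](<-[P:1](C)(C)C)([c:4]1ccc(cc1)F)([c:3]1c(F)cc(cc1F)-n1c(cc2c1nccc2)C(NC1CCC1)=O)<-[OH:2][B:6](O)O`. The drawing shows a transmetalation from a bound boronate. Besides its phosphine, Pd5 holds an aryl ring through C3 and the boronate through O2. The phosphine is trimethylphosphine, bound through P1. The origin of both geometries and energies is a neural network potential named OrbMol v2. The ring at C3 bears a fluorine on each side of C3, and across the ring from C3 it bears the nitrogen of a fused pyrrole and pyridine system, whose pyrrole ring carries a cyclobutyl amide. B6 carries O2, hydroxy groups and a fluorophenyl ring attached through C4, and this fluorophenyl ring is the group that moves. C4 leaves B6 for Pd5. At the finish Pd5 holds both aryl rings, the phosphine and O2, and B6 carries oxygens alone, with O2 still joining it to palladium.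

The drawing leaves several matters open. Does C4 leave boron before it has settled on palladium, or do both changes run together? At the start C4 is bound to B6 and already reaches the fourth site on Pd5. Pd5-C4 is 2.30 Å at the outset, 2.15 Å at the top and 2.03 Å at the finish. C4-B6 is 1.65 Å at the outset and 1.99 Å at the top. How are the groups arranged around the metal during the transfer? Around Pd5, C4 faces P1 and O2 faces C3 at the top. What happens to the oxygen bridge, and does the ring at C3 take part? B6-O2 is 1.56 Å at the outset, 1.49 Å at the top and 1.40 Å at the finish, and Pd5-O2 moves from 2.10 Å at the outset to 2.12 Å at the top. Pd5-C3 is 1.98 Å at all three points. What becomes of the geometry at boron? The total of the angles between the oxygens at B6 moves from 329° through 341° at the top to 360°. The potential was trained to match ωB97M-V with def2-TZVPD.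

What energies belong to these shapes? The measure is gas-phase electronic energy, from the starting form, where nothing else is named. The path crosses a saddle point 12.0 kcal/mol above the start in electronic energy, and the same crossing carries a free energy barrier of 11.7 kcal/mol at 298 K (low modes after Grimme). The path was traced from a single starting conformer. Where does the finish lie against the outset? The second minimum sits 4.2 kcal/mol below the first in electronic energy, and the finish faces a barrier of 16.2 kcal/mol in electronic energy for the way back. In free energy at 298 K, end minus start is -4.6 kcal/mol. This is a single step of the cycle, from a complex treated as formed.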